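How high is the barrier when a hydride leaves iron for a ketone, and how far along is the transfer at the transition state? Let me start from the drawing and then walk through it atom by atom.

Here is the step, from start to end: `CC1(C)CCn2nc(OCc3ccccc3)cc2[C:8]1=[O:1].[FeH2:6]<-1<-2(<-[NH:4](CC[P:5]1(C(C)C)C(C)C)CC[P:7]2(C(C)C)C(C)C)<-[C-]#[O+]>>CC1(C)CCn2nc(OCc3ccccc3)cc2[C@@H:8]1[O-:1].[FeH+:6]<-1<-2(<-[C-]#[O+])<-[NH:4](CC[P:7]2(C(C)C)C(C)C)CC[P:5]1(C(C)C)C(C)C`.

The structures and energies are those of a neural network potential named OrbMol v2. Time to read what sits on the metal. Arrows in the drawing mark ligands that give both electrons of the bond. The ligands of Fe6 at the start include carbon monoxide and an amine pincer with two diisopropylphosphino arms. Each arm of that pincer runs from N4 through a two-carbon link to P5 or P7. Beside those ligands, Fe6 also carries H6a and H6b, and N4 carries H4.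

The organic partner is a bicyclic ketone. A pyrazole ring is fused to a saturated ring, and that saturated ring holds C8, double bonded to O1, next to a carbon with two methyl groups. A benzyloxy group sits on the pyrazole ring. At the start the two drawn molecules form a single complex. What happens here is a hydride transfer from iron to a carbonyl carbon, which gives an ion pair. By the drawing, C8-H6b forms while Fe6-H6b breaks. On the end side of the drawing, C8 has a defined configuration and O1 carries the negative charge, while Fe6 carries the positive one and keeps H6a, the carbon monoxide, N4, P5 and P7.

The drawing leaves a few things open. How far has H6b travelled at the saddle point? What does H4 on N4 do for O1? Does H6b lose all contact with Fe6 at the end, and do the two ions drift apart?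

First, the atoms around the moving hydrogen. At the saddle point C8-H6b is 1.59 Å, and Fe6-H6b is 1.69 Å at the transition state. Next, the oxygen side of the ketone. O1-C8 is 1.25 Å at the saddle, and O1···H4 is 2.21 Å at the transition state. At the transition state N4-H4 measures 1.02 Å. Then the remaining ligands on iron. Fe6-N4 stands at 2.08 Å at the transition state, and Fe6-P7 is 2.24 Å at the saddle. Fe6-P5 is 2.21 Å in the transition state, and at the saddle point Fe6-H6a measures 1.52 Å.

On to the last point. At the end H6b still bridges to Fe6, a contact that is not drawn. At the end H4 is still on N4 and holds O1, and the two ions lie together as a pair. Bond lengths at the start and the end are left out, as too few were checked.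

A few bookkeeping notes before the energies. All three points were computed with paired spins, as a singlet. OrbMol v2 was fitted to ωB97M-V/def2-TZVPD, and a small network trained at that level on like steps corrected its electronic energies. Zero-point energy is left out of the electronic energies, and a hydrogen moves in this step. The zero is the starting form, in gas-phase electronic energy. The forward direction takes a climb of 9.9 kcal/mol to the saddle point. Only one starting arrangement and conformer of the partners was followed. The profile also holds a barrier that comes to 3.0 kcal/mol for the way back. Counted from the start, the final form is 6.9 kcal/mol higher. Only this step of the cycle was computed.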